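Look at the groups on the reacting atoms in `C/[N+:1]([CH2-:8])=[CH:7]/C#N.C[C:2]#[C:6]C=O>>C[N:1]1[CH2:8][C:2](C)=[C:6](C=O)[C@@H:7]1C#N`: a cyano group on C7, a methyl group on N1, a methyl group on C2 and a formyl group on C6. As drawn, from left to right, this step is a 1,3-dipolar cycloaddition of an azomethine ylide to an alkyne.

Start with the ylide, `C/[N+:1]([CH2-:8])=[CH:7]/C#N`. Its centre is N1, which carries the formal plus charge and has two further carbon neighbours. C8 is a methylene end with two hydrogens and the formal minus charge, joined to N1 by a single bond. C7 is joined to N1 by a double bond and bears one hydrogen beside its cyano group, which makes it the other end of the ylide. The alkyne, `C[C:2]#[C:6]C=O`, is also an aldehyde. C2 and C6 are the two carbons of its triple bond, and neither bears a hydrogen. The aldehyde carbon-oxygen double bond stands on both sides of the drawing.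

Two bonds form, each joining one end of the ylide to one alkyne carbon. C8-C2 forms between the methylene end and the methyl-bearing alkyne carbon. C7-C6 forms between the cyano-bearing carbon and the formyl-bearing alkyne carbon. The C6-C2 triple bond drops to a double bond, and the N1-C7 double bond drops to a single bond. The product, `C[N:1]1[CH2:8][C:2](C)=[C:6](C=O)[C@@H:7]1C#N`, holds a new five-membered ring of N1, C8, C2, C6 and C7, with a neutral ring nitrogen and one carbon-carbon double bond in the ring. The formal charges are gone, and C7 is now a stereocentre.

The geometries come from B3LYP-D3(BJ)/def2-SVP; the barriers, electronic energies in the gas phase, count from the complex of the two partners. From the separated molecules this step's barrier at B3LYP-D3(BJ)/def2-SVP reads -4.6 kcal/mol: the minus sign means that the saddle point lies below them; they first bind to a complex 12.3 kcal/mol below them, and from that complex the barriers here are counted. The depth of the complex is no sharp number here: in a double-zeta basis close partners borrow each other's basis functions, and that lowers both the complex and the transition state by a few kcal/mol against the separated molecules. The barrier of this step: 7.7 kcal/mol at B3LYP-D3(BJ)/def2-SVP; 7.6 kcal/mol at B3LYP-D3(BJ)/def2-TZVP; the move, -0.1 kcal/mol. For that change the class's median is +0.9 kcal/mol over 137 steps computed alike; eight of ten lie between +0.2 kcal/mol and +1.4 kcal/mol; this step lies under the lower end of that span. For a next step of this class computed alike: add the class's median to the barrier at B3LYP-D3(BJ)/def2-SVP and allow for 0.7 kcal/mol: in eight of ten or more of these steps the sum lay that near the barrier at B3LYP-D3(BJ)/def2-TZVP. This step's own sum, 8.6 kcal/mol, misses its barrier at B3LYP-D3(BJ)/def2-TZVP by 1.0 kcal/mol: more than the allowance; without the median added the miss is 0.1 kcal/mol; this step is one of the 137 steps counted.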